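`C[N:5]=[N+:9]=[N-:6].C1COC(C[C:7]#[CH:4])O1`

On the nitrogen side, a methyl group sits on N5, and the chain runs on through N9, which carries the formal plus charge, to N6, which carries the formal minus charge. On the carbon side, the triple bond is terminal: C4 bears a hydrogen, and C7 bears a methylene group that leads to a dioxolane ring. The whole step as drawn: `C[N:5]=[N+:9]=[N-:6].C1COC(C[C:7]#[CH:4])O1>>C[n:5]1[n:9][n:6][c:7](CC2OCCO2)[cH:4]1`. As drawn, from left to right, this step is a 1,3-dipolar cycloaddition of an azide to an alkyne. Partner A is `C[N:5]=[N+:9]=[N-:6]`, which bears N5, N6 and N9, and partner B is `[CH:4]#[C:7]CC1OCCO1`, which bears C4 and C7.

Two bonds have to form, N5-C4 and N6-C7, so the nitrogen chain and the triple bond close into a new ring. The methyl group stays on N5, and the methylene group stays on C7.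

Now for what one would expect from these structures. The forecaster reasoned that neither partner was strongly polarised. It thought the dioxolane too remote to shift the barrier much. The forecaster argued that the alkyl group on the alkyne would enlarge its occupied frontier orbital at C4. It mistakenly reasoned that N5 would carry the larger coefficient of the empty frontier orbital of the azide, when in fact the terminal nitrogen, N6, does. On that mistaken premise, the N5-C4 contact should run further along than N6-C7. The forecaster expected N6-C7 to trail slightly at the internal carbon.

Now the geometry of the saddle point. The optimised structure has lengths of 2.19 Å for N5-C4 and 2.20 Å for N6-C7 at the transition state. Taking the bond at the terminal carbon, the forecast of 2.17 Å for N5-C4 came out 0.02 Å too short, which counts as a hit. The forecast of 2.30 Å for N6-C7 came out 0.10 Å too long, which counts as a hit.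

By bond order is meant the Wiberg bond order in the IAO basis, by charge the IAO charge, at B3LYP-D3(BJ)/def2-SVP. How far has each new bond come at this point? The bond order of N5-C4 at the transition state, 0.28, and that of N6-C7, 0.28, are about the same. N5-C4 has covered 22% of the way to its product bond order at the transition state, and N6-C7 has covered 21% of the way to its product bond order. The blind forecast that N5-C4 would be further along than N6-C7 at the transition state does not hold: N5-C4 and N6-C7 are about equally far along at the transition state. The old framework at the saddle point shows a bond order of 2.55 for C4-C7 at the transition state, beside a bond order of 1.47 for N5-N9 and a bond order of 2.12 for N9-N6.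

What does the whole path look like? Along the path N5-C4 and N6-C7 change together, and the structure carries a synchronicity of 0.98 at the transition state. Along the path the bonds change in one stage. The saddle point is early. The finished ring has N5-C4 at 1.36 Å at the product end of the path and N6-C7 at 1.37 Å.

Next question: how high is the climb? Unless something else is named, an energy here is an electronic energy at ωB97M-V/def2-TZVP on geometries from B3LYP-D3(BJ)/def2-SVP in the gas phase and a barrier is counted from the separated molecules. On those structures the calculation arrives at a 20.3 kcal/mol barrier in electronic energy above the separated molecules at ωB97M-V/def2-TZVP//B3LYP-D3(BJ)/def2-SVP in the gas phase. The blind forecast of 25.5 kcal/mol for the barrier in electronic energy above the separated molecules at ωB97M-V/def2-TZVP//B3LYP-D3(BJ)/def2-SVP in the gas phase came out 5.2 kcal/mol too high.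

Worth keeping the spread across methods in view for later. One set of structures, the saddle point and the minima on both sides as optimised at B3LYP-D3(BJ)/def2-SVP, gives a barrier in electronic energy above the separated molecules in the gas phase of 15.0 kcal/mol at B3LYP-D3(BJ)/def2-SVP, 20.4 kcal/mol at M06-2X/6-311+G(d,p), 14.7 kcal/mol at PBE0-D3(BJ)/def2-SVP, 20.3 kcal/mol at ωB97X-D/6-311+G(d,p) and 20.3 kcal/mol at ωB97M-V/def2-TZVP.

Does a continuum medium move the barrier? Going from the gas phase to a conductor-like polarizable continuum model of acetonitrile at B3LYP-D3(BJ)/def2-SVP, in electronic energy, raises the barrier, counted from the separated molecules, by 1.8 kcal/mol. Going from the gas phase to the SMD (solvation model based on density) continuum model of toluene at B3LYP-D3(BJ)/def2-SVP, in electronic energy, moves the barrier, counted from the separated molecules, by 0.3 kcal/mol: the two values count as about the same.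

Where does the step end? The path closes with a reaction energy that comes to -76.7 kcal/mol in electronic energy between the separate, relaxed molecules of the two sides at ωB97M-V/def2-TZVP//B3LYP-D3(BJ)/def2-SVP in the gas phase.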